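`C[Si](C)(C)[C:5]1=[CH:3][CH:8]=[CH:9][C@@H:2]1[SiH3:4]`

Let us put on the board what both reactions share. Each molecule has a five-membered carbon ring with two double bonds, and one saturated ring carbon that carries a silyl group. We call that carbon C2 and the silicon Si4. In both reactions Si4 moves across to the neighbouring ring carbon, C5: Si4-C5 forms and Si4-C2 breaks in the same step. Around the ring, C5-C3 drops to a single bond and C8-C9 drops to a single bond, while C3-C8 rises to a double bond and C2-C9 rises to a double bond. We write the trimethylsilyl member as `C[Si](C)(C)[C:5]1=[CH:3][CH:8]=[CH:9][C@@H:2]1[SiH3:4]>>C[Si](C)(C)[C@@:5]1([SiH3:4])[CH:3]=[CH:8][CH:9]=[CH:2]1` and the fluoro member as `F[C:5]1=[CH:3][CH:8]=[CH:9][C@H:2]1[SiH3:4]>>F[C@:5]1([SiH3:4])[CH:3]=[CH:8][CH:9]=[CH:2]1`.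

One thing differs between them: the group on C5. It is a trimethylsilyl group in one reaction and a fluoro group in the other. C5 is the atom that gains the bond to Si4, and the varied group stands directly on that atom. What does this one change do to the barrier? What do we find at the transition state, bond by bond? And where does each step end?

For the energies, barriers are counted from the reactant at its lowest located minimum; unless something else is named they are given in electronic energy, in the gas phase, at ωB97M-V/def2-TZVP//B3LYP-D3(BJ)/def2-SVP. In the calculation, from the fluoro member to the trimethylsilyl member the barrier in electronic energy above the reactant at its lowest located minimum at ωB97M-V/def2-TZVP//B3LYP-D3(BJ)/def2-SVP in the gas phase goes down by 7.8 kcal/mol, from 18.2 kcal/mol to 10.4 kcal/mol.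

Now we go to the saddle points, and for the charges that come up there, by bond order is meant the Wiberg bond order in the IAO basis, by charge the IAO charge, at B3LYP-D3(BJ)/def2-SVP. Where on the path does each one stand? The transition state is central in both members.

The group sits on C5. The bond to ask about now is the new one at that carbon, Si4-C5. Here Si4-C5 at the transition state of the trimethylsilyl member, 2.18 Å, is longer than that bond at the transition state of the fluoro member, 2.14 Å. We turn to the other end of the moving silyl group, the breaking bond Si4-C2. For this one, Si4-C2 at the transition state of the fluoro member, 2.22 Å, is longer than that bond at the transition state of the trimethylsilyl member, 2.11 Å. How do the two distances stand within each member? Si4-C2 at the transition state of the fluoro member, 2.22 Å, is longer than Si4-C5, 2.14 Å, and Si4-C2 at the transition state of the trimethylsilyl member, 2.11 Å, is shorter than Si4-C5, 2.18 Å.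

What about the atom that carries the varied group? In the computed structures, the charge on C5 at the transition state of the trimethylsilyl member, -0.37 e, is more negative than that at the transition state of the fluoro member, 0.18 e. Two reacting atoms remain on our list, Si4 and C2. The two members are about the same in the charge on Si4 and the charge on C2, all at the transition state.

Where does each step end once the silyl group has arrived? The reaction energy in electronic energy between the separate, relaxed molecules of the two sides at ωB97M-V/def2-TZVP//B3LYP-D3(BJ)/def2-SVP in the gas phase for the trimethylsilyl member, -4.4 kcal/mol, is lower than that for the fluoro member, 8.4 kcal/mol.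

We look once more at the barriers, now from the method behind the geometries: the barrier in electronic energy above the reactant at its lowest located minimum at B3LYP-D3(BJ)/def2-SVP in the gas phase for the trimethylsilyl member, 12.5 kcal/mol, is lower than that for the fluoro member, 19.8 kcal/mol.

Does the Si4-C2 distance at the transition state go along with the barrier here?

In this pair the lower barrier in electronic energy above the reactant at its lowest located minimum at ωB97M-V/def2-TZVP//B3LYP-D3(BJ)/def2-SVP in the gas phase goes with the shorter Si4-C2 distance at the transition state.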